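`COc1ccccc1[C:9]#[C:1][CH2:7][O:8][S@:4](C)=O>>COc1ccccc1[C:9](=[C:1]=[CH2:7])[S@@:4](C)(=O)=[O:8]`

`C[S@@:4](=O)[O:8][CH2:7][C:1]#[C:9]c1cccc(Cl)c1>>C[S@@:4](=O)(=[O:8])[C:9](c1cccc(Cl)c1)=[C:1]=[CH2:7]`

The two reactions drawn here belong to one class: read from left to right, each is a [2,3] rearrangement of a propargyl sulfinate to an allenyl sulfone.

One thing changes between the two structures: the aryl group on C9. In the 2-methoxyphenyl member it is a benzene ring with a methoxy group at the ortho position, one ring bond away from the ring carbon bonded to C9. In the 3-chlorophenyl member it is a benzene ring with a chlorine atom at the meta position, two ring bonds away from that carbon. Everything else in the two reactants is the same. C9 and C1 share a triple bond, C1 is bonded to the methylene carbon C7, C7 to O8, and O8 to the sulfur S4, which also bears a methyl group and a doubly bonded oxygen.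

The same bonds change in both reactions. C9-S4 forms and C7-O8 breaks. C9-C1 drops to a double bond, C1-C7 rises to a double bond, and O8-S4 rises to a double bond. At the transition state, the reacting atoms form a ring of five atoms: C9, C1, C7, O8 and S4. The aryl group stands directly on C9, an atom that gains a bond, while the methoxy group or chlorine atom sits on that aryl ring, outside the five reacting atoms. Note for later: each product is an allenyl sulfone. C9, C1 and C7 make up the allene, with C7 as its methylene end, and C9 carries the aryl group and S4. The sulfur now bears two doubly bonded oxygens and its methyl group.

A barrier means, for both members, the height above the reactant at its lowest located minimum; the kind of energy and the medium stay the same throughout: electronic energy, in the gas phase; both levels use one set of geometries, optimised at B3LYP-D3(BJ)/def2-SVP; two barriers that lie 1.0 kcal/mol or less apart count as too close to call.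

The 2-methoxyphenyl member's barrier stands at 36.6 kcal/mol and the 3-chlorophenyl member's at 31.7 kcal/mol at M06-2X/def2-TZVP, a gap of 4.9 kcal/mol with the 3-chlorophenyl member as the lower.

At ωB97M-V/def2-TZVP one finds a barrier of 33.6 kcal/mol for the 2-methoxyphenyl member and of 27.9 kcal/mol for the 3-chlorophenyl member: the two lie 5.7 kcal/mol apart, and the 3-chlorophenyl member has the lower barrier.

The change from M06-2X/def2-TZVP to ωB97M-V/def2-TZVP moves the 2-methoxyphenyl member's barrier by -3.0 kcal/mol and the 3-chlorophenyl member's by -3.8 kcal/mol; the gap between the two, counted as the 3-chlorophenyl member's barrier less the 2-methoxyphenyl member's, changes from -4.9 kcal/mol to -5.7 kcal/mol, by 0.8 kcal/mol.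

For the 39 pairs counted in this class, which 33 reactions make up, the same change of level moves a barrier by 2.6 kcal/mol in the median and a pair's gap by 0.2 kcal/mol, sizes without sign; eight of ten gaps move by 0.8 kcal/mol or less; where the gap is called at M06-2X/def2-TZVP, in 16 pairs, the order holds at ωB97M-V/def2-TZVP in 13, turns in none and is too close to call in 3; this pair is among those counted.

If a further pair of this class is in question, the gap at ωB97M-V/def2-TZVP is usually found within 0.8 kcal/mol of the gap at M06-2X/def2-TZVP; a single barrier is another matter: its median move, 2.6 kcal/mol, is at least twice the gap's, 0.2 kcal/mol; how true either level is lies outside these numbers.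

For this pair the gap's move is 0.8 kcal/mol: within the 0.8 kcal/mol that covers eight cases of ten; and the order stands: the lower barrier is the 3-chlorophenyl member's at M06-2X/def2-TZVP and at ωB97M-V/def2-TZVP.

How often such an estimate holds was counted on some computed cases of the class; for further cases it may hold less often.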